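`Cc1cc(-c2cccnc2)c[n:7][c:6]1[N:8]=[N+:3]=[N-:1]`

We start with what sits on the reacting atoms. C6 carries the azide chain N8, N3, N1 and is bonded to the ring nitrogen N7. The ring carbon on the other side of C6 bears the methyl group, and the ring carbon next but one to N7 carries a pyridyl group. Let us write the step on the board: `Cc1cc(-c2cccnc2)c[n:7][c:6]1[N:8]=[N+:3]=[N-:1]>>Cc1cc(-c2cccnc2)c[n:7]2[c:6]1[n:8][n:3][n:1]2`. One new bond forms, N7-N1. The product has a five-membered ring fused to the six-membered one.

As drawn, from left to right, this step is an azide-tetrazole ring closure.

What would we have said from the drawing alone? The forecaster reasoned that the azide must bend and that the lone pair of N7 must approach N1. It thought the geometry already holds these two atoms close. The methyl group was thought to push the azide toward N7, which should help closure a little. The forecaster expected the pyridyl group to make N7 a weaker donor and to raise the barrier slightly. For the overall step the forecaster expected the closed form to lie below the azide. It reasoned that the fused ring system gains stabilization. The pyridyl group should work against the closed form somewhat, but the step should still run downhill.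

Now we need energies. Unless something else is named, barriers are counted from the reactant at its lowest located minimum and given in electronic energy, in the gas phase, at ωB97M-V/def2-TZVP//B3LYP-D3(BJ)/def2-SVP. For the ring closure the calculation finds a barrier of 19.8 kcal/mol at ωB97M-V/def2-TZVP//B3LYP-D3(BJ)/def2-SVP in the gas phase, in electronic energy, above the reactant at its lowest located minimum. On that climb, the blind forecast of 20.0 kcal/mol for the barrier in electronic energy above the reactant at its lowest located minimum at ωB97M-V/def2-TZVP//B3LYP-D3(BJ)/def2-SVP in the gas phase turned out 0.2 kcal/mol too high, which counts as a hit.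

Let us keep the structures as they are and change the level. With the saddle point and the minima on both sides kept as optimised at B3LYP-D3(BJ)/def2-SVP, the barrier in electronic energy above the reactant at its lowest located minimum in the gas phase comes to 20.1 kcal/mol at B3LYP-D3(BJ)/def2-SVP, 17.4 kcal/mol at B3LYP-D3(BJ)/6-31G(d), 22.2 kcal/mol at M06-2X/6-311+G(d,p) and 19.8 kcal/mol at ωB97M-V/def2-TZVP. We take the shifts one at a time. With B3LYP-D3(BJ)/def2-SVP as the reference, B3LYP-D3(BJ)/6-31G(d)//B3LYP-D3(BJ)/def2-SVP gives a barrier, counted from the reactant at its lowest located minimum, that is 2.7 kcal/mol lower, in electronic energy in the gas phase. Next on the board, with B3LYP-D3(BJ)/def2-SVP as the reference, M06-2X/6-311+G(d,p)//B3LYP-D3(BJ)/def2-SVP gives a barrier, counted from the reactant at its lowest located minimum, that is 2.1 kcal/mol higher, in electronic energy in the gas phase.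

Where does the step lead? We arrive at a -5.1 kcal/mol reaction energy at ωB97M-V/def2-TZVP//B3LYP-D3(BJ)/def2-SVP in the gas phase, in electronic energy, between the minima at the two ends of the path. We also write down a -5.1 kcal/mol reaction energy at ωB97M-V/def2-TZVP//B3LYP-D3(BJ)/def2-SVP in the gas phase, in electronic energy, between the reactant and the product, each at its lowest located minimum. Beside it goes a 1.0 kcal/mol reaction energy at B3LYP-D3(BJ)/def2-SVP in the gas phase, in electronic energy, between the minima at the two ends of the path. The blind forecast of -4.0 kcal/mol for the reaction energy in electronic energy between the reactant and the product, each at its lowest located minimum at ωB97M-V/def2-TZVP//B3LYP-D3(BJ)/def2-SVP in the gas phase turned out 1.1 kcal/mol too high, which counts as a hit.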